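`O=[C:8]=[CH:9]F.FC(F)(F)C=[C:7]=[O:5]`

Fluorine sits directly on C9, one of the reacting carbons, and C9 also carries one hydrogen. In `O=[C:8]=[CH:9]F`, C9 is doubly bonded to C8, and C8 is doubly bonded to an unlabelled oxygen. This molecule is fluoroketene, a ketene with a fluorine as its one substituent. The other molecule, `FC(F)(F)C=[C:7]=[O:5]`, is also a ketene. Its central carbon, C7, is doubly bonded to O5 on one side and to an unlabelled carbon on the other. That unlabelled carbon holds one hydrogen and a trifluoromethyl group, so the trifluoromethyl group stands one atom away from C7 and carries no label of its own.

Four atoms take part in the new connections. C9-C7 forms and ties the fluorine-bearing carbon of fluoroketene to the central carbon of the other ketene. C8-O5 forms and ties the central carbon of fluoroketene to the oxygen of the other ketene. C9-C8 drops to a single bond, and C7-O5 drops to a single bond.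

The product is `O=[C:8]1[C@H:9](F)/[C:7](=C/C(F)(F)F)[O:5]1`. Its ring has four atoms, three carbons and one oxygen. C8 is a ring carbonyl carbon: it keeps its unlabelled oxygen as a carbon-oxygen double bond and has O5 and C9 as its ring neighbours. O5 is the ring oxygen, bonded to C8 and C7. The fluorine stays on C9, which also keeps its hydrogen and is drawn as a stereocentre. C7 keeps its double bond to the unlabelled carbon, now outside the ring, and that carbon still holds its hydrogen and the trifluoromethyl group.

35 reactions that we have computed ourselves make up a card of this reaction's class: each, as drawn, a [2+2] cycloaddition of two ketenes to a 4-alkylidene beta-lactone (the diketene type), each with a path that joins its two ends; all of them pair two monosubstituted ketenes, lie outside the larger kinds of varied group among these, and have 11 to 14 non-hydrogen atoms in all. A barrier counts from the separated molecules; all energies are electronic, at ωB97M-V/def2-TZVP//B3LYP-D3(BJ)/def2-SVP in the gas phase. The card's barriers have a median of 18.5 kcal/mol; eight of ten lie between 11.2 kcal/mol and 25.5 kcal/mol. The card's test on itself: each member is left out in turn and given the median of the others; the mean absolute error is 4.8 kcal/mol, and 26% of the estimates lie within two kcal/mol. This reaction's own estimate, made without it, is 18.9 kcal/mol. Computed for this reaction itself, the barrier is 12.3 kcal/mol. This barrier lies inside the span in which eight of ten of the card's barriers lie. The estimate came out 6.6 kcal/mol too high, a miss larger than the card's mean error of 4.8 kcal/mol. At the saddle point, C9-C7: between 1.63 Å and 1.89 Å in eight of ten of the card's reactions, 1.71 Å by the card's estimate, 1.84 Å in the calculation; C8-O5: between 2.35 Å and 2.48 Å in eight of ten of the card's reactions, 2.41 Å by the card's estimate, 2.56 Å in the calculation. Judged by how far the bond changes have come, the transition state is early.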